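`[H]/N=C(\C)[C:9](=[CH2:7])[CH:8](N)[OH:3]`

Four atoms carry the whole change here: C7, C8, C9 and O3, and at the saddle point these reacting atoms form a ring of four. The starting material is `[H]/N=C(\C)[C:9](=[CH2:7])[CH:8](N)[OH:3]`. In it C9 holds the imine arm, the double bond to the methylene C7, and the single bond to C8. C8 in turn bears the amino group and the hydroxyl oxygen O3. The product is `[H]/N=C(\C)[C:9]1([OH:3])[CH2:7][CH:8]1N`, a cyclopropane made of C7, C8 and C9.

Reading one drawing against the other gives the bookkeeping. C8-O3 breaks and C9-O3 forms, so the hydroxyl group moves to the neighbouring carbon. C8-C7 forms and closes the small ring. C9-C7 drops to a single bond. The amino group stays on C8 and the imine arm stays on C9.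

What does it cost to shift a hydroxyl group and close a ring in the same step? And how far does the answer depend on the level that is asked? The saddle point and the minima on both sides were optimised at B3LYP-D3(BJ)/def2-SVP, and every other level is a single point on those structures. A word on the bookkeeping of the energies: barriers are counted from the minimum at the reactant end of the path; unless something else is named they are given in electronic energy, in the gas phase, at B3LYP-D3(BJ)/def2-SVP.

For the climb out of the reactant minimum the geometry's own level yields a 60.8 kcal/mol barrier in electronic energy above the minimum at the reactant end of the path at B3LYP-D3(BJ)/def2-SVP in the gas phase. Leaving the dispersion term out, the calculation finds a 61.1 kcal/mol barrier in electronic energy above the minimum at the reactant end of the path at B3LYP/def2-SVP//B3LYP-D3(BJ)/def2-SVP in the gas phase. Next in line comes a 66.1 kcal/mol barrier in electronic energy above the minimum at the reactant end of the path at M06-2X/def2-TZVP//B3LYP-D3(BJ)/def2-SVP in the gas phase. The remaining level returns a 63.4 kcal/mol barrier in electronic energy above the minimum at the reactant end of the path at ωB97M-V/def2-TZVP//B3LYP-D3(BJ)/def2-SVP in the gas phase.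

Where does the cyclopropane lie against the open-chain reactant? The geometry's own level has a 6.8 kcal/mol reaction energy in electronic energy between the minima at the two ends of the path at B3LYP-D3(BJ)/def2-SVP in the gas phase. The dispersion-free single points give a 6.2 kcal/mol reaction energy in electronic energy between the minima at the two ends of the path at B3LYP/def2-SVP//B3LYP-D3(BJ)/def2-SVP in the gas phase. Then comes a 5.1 kcal/mol reaction energy in electronic energy between the minima at the two ends of the path at M06-2X/def2-TZVP//B3LYP-D3(BJ)/def2-SVP in the gas phase, and then a 6.4 kcal/mol reaction energy in electronic energy between the minima at the two ends of the path at ωB97M-V/def2-TZVP//B3LYP-D3(BJ)/def2-SVP in the gas phase.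

Now the shifts of the barrier against the geometry's own level, in that same order. As for the dispersion correction, at B3LYP-D3(BJ)/def2-SVP, in electronic energy, the D3(BJ) dispersion term moves the barrier, counted from the minimum at the reactant end of the path, by 0.3 kcal/mol, which counts as about the same. Going from B3LYP-D3(BJ)/def2-SVP to M06-2X/def2-TZVP//B3LYP-D3(BJ)/def2-SVP, in electronic energy in the gas phase, raises the barrier, counted from the minimum at the reactant end of the path, by 5.3 kcal/mol. Going from B3LYP-D3(BJ)/def2-SVP to ωB97M-V/def2-TZVP//B3LYP-D3(BJ)/def2-SVP, in electronic energy in the gas phase, raises the barrier, counted from the minimum at the reactant end of the path, by 2.6 kcal/mol.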